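Two bonds carry the change in `O=C[C@@H:4]([O:7][CH:8]=[CH2:6])[CH:9]=[CH2:3]`: C6-C3 forms and O7-C4 breaks. Around them the drawn structures shift their multiple bonds. C8-O7 rises to a double bond and C4-C9 rises to a double bond, while C6-C8 drops to a single bond and C9-C3 drops to a single bond. The product is `O=C/[CH:4]=[CH:9]\[CH2:3][CH2:6][CH:8]=[O:7]`, an open chain with an aldehyde group at each end. The reacting atoms form a ring of six at the transition state, and the optimised saddle point has it as a chair, with the aldehyde group on C4 s-cis to the forming C4-C9 double bond.

There is a single saddle point to discuss, yet its height can be quoted in several ways. How high is the barrier in bare electronic energy? What does each thermal term do to that number? Does the treatment of the low modes matter, and does the standard state?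

A convention is needed before any energy is quoted: the level is ωB97M-V/def2-TZVP//B3LYP-D3(BJ)/def2-SVP in the gas phase and the energies are given in electronic energy, unless something else is named; a barrier is counted from the reactant at its lowest located minimum. On that footing the calculation finds a barrier in electronic energy above the reactant at its lowest located minimum at ωB97M-V/def2-TZVP//B3LYP-D3(BJ)/def2-SVP in the gas phase that comes to 29.7 kcal/mol.

The vibrational ground state is the next thing to include, and going from electronic energy to electronic energy with zero-point energy at B3LYP-D3(BJ)/def2-SVP in the gas phase moves the barrier, counted from the reactant at its lowest located minimum, by 0.6 kcal/mol, which counts as about the same. The corresponding figure for the saddle point is a barrier in electronic energy with zero-point energy above the reactant at its lowest located minimum at ωB97M-V/def2-TZVP//B3LYP-D3(BJ)/def2-SVP in the gas phase that comes to 29.2 kcal/mol.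

Thermal population comes next. In the computed frequencies, going from electronic energy to enthalpy at B3LYP-D3(BJ)/def2-SVP in the gas phase lowers the barrier, counted from the reactant at its lowest located minimum, by 1.2 kcal/mol. This leaves a barrier in enthalpy above the reactant at its lowest located minimum at ωB97M-V/def2-TZVP//B3LYP-D3(BJ)/def2-SVP in the gas phase that comes to 28.6 kcal/mol.

The free energy of activation is the free energy of the transition state counted from that of the reactant, and it is the quantity that enters the exponent of the rate expression of transition state theory.

Going from electronic energy to free energy (harmonic, 1 atm) at B3LYP-D3(BJ)/def2-SVP in the gas phase raises the barrier, counted from the reactant at its lowest located minimum, by 1.1 kcal/mol. The rearrangement then has a barrier in free energy (harmonic, 1 atm) above the reactant at its lowest located minimum at ωB97M-V/def2-TZVP//B3LYP-D3(BJ)/def2-SVP in the gas phase that comes to 30.9 kcal/mol.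

What becomes of this value when the low modes are handled by the other scheme? In that case going from electronic energy to free energy (low modes after Grimme, 1 atm) at B3LYP-D3(BJ)/def2-SVP in the gas phase moves the barrier, counted from the reactant at its lowest located minimum, by 0.5 kcal/mol, which counts as about the same. The result is a barrier in free energy (low modes after Grimme, 1 atm) above the reactant at its lowest located minimum at ωB97M-V/def2-TZVP//B3LYP-D3(BJ)/def2-SVP in the gas phase that comes to 30.2 kcal/mol.

The standard state remains. One molecule rearranges into one molecule in this step. With the low modes corrected, the reference concentration gives a barrier in free energy (low modes after Grimme, 1 M) above the reactant at its lowest located minimum at ωB97M-V/def2-TZVP//B3LYP-D3(BJ)/def2-SVP in the gas phase that comes to 30.2 kcal/mol. In the harmonic treatment the same change of reference yields a barrier in free energy (harmonic, 1 M) above the reactant at its lowest located minimum at ωB97M-V/def2-TZVP//B3LYP-D3(BJ)/def2-SVP in the gas phase that comes to 30.9 kcal/mol.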